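`C[C:4]#[CH:8].FC(F)[S:6][OH:2]>>C[C:4](=[CH2:8])[S@:6](C(F)F)=[O:2]`

`C[C:4]#[CH:8].C1CCC([S:6][OH:2])C1>>C[C:4](=[CH2:8])[S@:6](C1CCCC1)=[O:2]`

Each of the two reactions drawn here, read from left to right, is a syn addition of a sulfenic acid to an alkyne over five centres, giving the vinyl sulfoxide.

The difluoromethyl member and the cyclopentyl member share their alkyne, propyne, in which C4 carries the methyl group and is joined by a triple bond to the terminal carbon C8. The other molecule in each reaction is a sulfenic acid, with sulfur S6 bonded to oxygen O2 and O2 bonded to hydrogen H2. In both members, C8-H2 forms, C4-S6 forms and O2-H2 breaks. C8-C4, drawn triple in the alkyne, is drawn double in the product, and the link between S6 and O2, drawn single in the acid, is drawn double in the sulfoxide. The one group that is changed stands on S6. In the difluoromethyl member it is a carbon bearing two fluorine atoms and one hydrogen; in the cyclopentyl member it is a saturated five-membered carbon ring, joined to S6 through one ring carbon. S6 is an atom that gains a bond, and the varied group is attached directly to it. In each product, C4 bears the methyl group and S6, and is double-bonded to C8, a methylene carbon that now holds the former H2. S6 bears O2 and the varied group.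

Which barrier is the lower is said only for gaps over 1.0 kcal/mol; all barriers here are electronic energies from one level, B3LYP-D3(BJ)/def2-SVP; the geometries come from the gas phase for both media; the zero of both barriers is the separated molecules.

The difluoromethyl member's barrier stands at 9.1 kcal/mol and the cyclopentyl member's at 7.5 kcal/mol in the gas phase; between the two lies a gap of 1.6 kcal/mol, the cyclopentyl member being the lower.

In a conductor-like polarizable continuum model of acetonitrile, the difluoromethyl member has a barrier of 11.7 kcal/mol and the cyclopentyl member one of 10.2 kcal/mol; the gap is 1.5 kcal/mol, and the lower barrier is the cyclopentyl member's.

The barriers move by +2.6 kcal/mol for the difluoromethyl member and by +2.7 kcal/mol for the cyclopentyl member between the gas phase and the conductor-like model of acetonitrile; the cyclopentyl member's barrier less the difluoromethyl member's makes a gap of -1.6 kcal/mol before the change and of -1.5 kcal/mol after, a move of 0.1 kcal/mol.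

For the 274 pairs counted in this class, which 197 reactions make up, the sizes of the moves have these medians: 3.0 kcal/mol for a barrier, 0.3 kcal/mol for a gap; for eight of ten gaps the move is 0.8 kcal/mol or less; the order that is called in the gas phase, in 119 pairs, stands in the conductor-like model of acetonitrile in 99, is turned round in none and is too close to call in 20; this pair is among those counted.

If a further pair of this class is in question, what the gap is in the gas phase serves as the estimate in the conductor-like model of acetonitrile, and eight of ten stay within 0.8 kcal/mol of that; a single barrier is another matter: its median move, 3.0 kcal/mol, is at least twice the gap's, 0.3 kcal/mol; how true the continuum model is lies outside these numbers.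

Here the gap moves by 0.1 kcal/mol, which is within the allowance of 0.8 kcal/mol; and the order stands: the lower barrier is the cyclopentyl member's in the gas phase and in the conductor-like model of acetonitrile.

How often such an estimate holds was counted on some computed cases of the class; for further cases it may hold less often.

With the geometries unchanged, a better level, ωB97M-V/def2-TZVP, gives gas-phase barriers of 16.3 kcal/mol for the difluoromethyl member and 13.7 kcal/mol for the cyclopentyl member.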